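The reactant `C/C(N)=C(\C)CC(=O)O` carries a carboxylic acid and an amino-substituted double bond in one chain. In the labelled form, `C/[C:8](N)=[C:2](\C)C[C:1](=O)[OH:7]`, C1 is the carboxyl carbon, bonded to a carbonyl oxygen, to the hydroxyl oxygen O7 and to a methylene group. That methylene group leads on to C2, an alkene carbon that also bears a methyl group. Its double-bond partner C8 holds the amino group and a second methyl group. In the product `C[C:8](N)([OH:7])[C:2]1(C)C[C:1]1=O` three things are different. C1-C2 forms, and with the methylene carbon between them it closes a three-membered ring that keeps the carbonyl group on C1. C1-O7 breaks and C8-O7 forms, so the hydroxyl group passes from the carboxyl carbon to the carbon bearing the amino group. C8-C2 drops to a single bond. The reacting atoms C1, C2, C8 and O7 make up a ring of four atoms at the transition state.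

From the structures alone, the forecaster reasoned that the loss of the conjugated alkene, the small ring with its carbonyl group and the cramped handover of oxygen should make the barrier high for an acyl transfer. The forecaster held that the attack of C2 on C1 would have to open the sequence, since only that attack would make C8 able to accept the oxygen. It reasoned that the old bond from C1 to the hydroxyl oxygen would then stretch, and that the new bond at C8 would close afterwards because C8 would have to pyramidalize and the oxygen would have to swing round. A single transition state was expected, yet with a ring-closing portion and an oxygen-handover portion, giving a profile in two stages. The forecaster argued that a high-energy product and the amount of reorganization needed at the saddle should put the transition state late.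

Two conventions are needed to follow the path. On energies: unless something else is named, an energy here is an electronic energy at B3LYP-D3(BJ)/def2-SVP in the gas phase, and a barrier is counted from the minimum at the reactant end of the path. On bonding: by bond order is meant the Wiberg bond order in the IAO basis.

The place to look on the reactant side of the path is the gap between C1 and C2, set against the two bonds to oxygen. The calculation gives that at 26% of the stretch of the path in which the bonds change the electronic energy at B3LYP-D3(BJ)/def2-SVP in the gas phase is 53.0 kcal/mol above the minimum at the reactant end of the path, with C1-C2 at 1.86 Å (bond order 0.32), C8-O7 at 2.38 Å (0.02), C1-O7 at 1.44 Å (0.88). Where, then, is the top of the profile? According to the calculation, the transition state lies at 60% of the stretch of the path in which the bonds change. The climb comes out as a 75.5 kcal/mol barrier in electronic energy above the minimum at the reactant end of the path at B3LYP-D3(BJ)/def2-SVP in the gas phase. A single-point energy on the same geometries gives a 75.0 kcal/mol barrier in electronic energy above the minimum at the reactant end of the path at ωB97M-V/def2-TZVP//B3LYP-D3(BJ)/def2-SVP in the gas phase. On the height: the blind forecast of 52.0 kcal/mol for the barrier in electronic energy above the minimum at the reactant end of the path at B3LYP-D3(BJ)/def2-SVP in the gas phase came out 23.5 kcal/mol too low. On the position of the saddle: the blind forecast that the transition state would be late does not hold: judged by how far the bond changes have come, the transition state is central.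

Beyond the saddle the interest passes to O7 and its two carbon neighbours. There the calculation gives that at 77% of the stretch of the path in which the bonds change the electronic energy at B3LYP-D3(BJ)/def2-SVP in the gas phase is 68.6 kcal/mol above the minimum at the reactant end of the path, with C1-C2 at 1.51 Å (bond order 0.86), C8-O7 at 1.72 Å (0.64), C1-O7 at 1.91 Å (0.28).

Do the bonds change one after the other? For the ring closure and the new bond to oxygen, the calculation finds that along the path C1-C2 changes before C8-O7. For the ring closure and the old bond to oxygen, along the path C1-O7 lags behind C1-C2. On the two bonds to oxygen: the blind forecast that C1-O7 would change before C8-O7 along the path has the numbers leaning for it: the bond orders put C1-O7 ahead, though not by enough on every measure for a firm call. On the shape of the profile: the forecast that the path would run in two stages does not hold: along the path the bonds change in one stage.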